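What barrier and what lengths of the changing bonds belong to the step `COC(=O)[C@@H]1Cc2[nH]cnc2[C@@H](c2ccccc2)[N@H+:10]1[C@@:8](Oc1ccccc1)(OC(C)(C)C)[O-:9].[nH:4]1cccc[c:1]1=[O:5]>>[nH]1c2C[C@@H](C(=O)OC)[N:10]([C@:8]([OH:9])(OC(C)(C)C)Oc3ccccc3)[C@H](c3ccccc3)c2nc1.[OH:5][c:1]1cccc[n:4]1`?

The forecaster could see the structures, the bonds that change, the level and the medium; it could see no number of the calculation. The drawing shows a proton relay by way of 2-pyridone that turns a zwitterionic tetrahedral adduct into the neutral form. In the substrate N10 bears H10 and a positive charge, and O9 on C8 bears a negative charge. In the pyridone H4 sits on the ring nitrogen N4, and O5 is the carbonyl oxygen on C1. O9-H4 and H10-O5 form, while N10-H10 and N4-H4 break.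

The forecaster reasoned that the separated charges should make the reactant very unstable in the gas phase. Removing them should release a great deal of energy. The forecaster judged that the cost of the tautomer change would be small next to that gain. The oxyanion should also be a strong base held close to an acidic ring proton. The forecaster inferred the height of the barrier from these points.

The two transfers were expected to differ. The forecaster argued that handing H4 to O9 should be the easier transfer because the ring proton should be acidic and the oxyanion strongly basic. Protonating O5 with H10 was expected to be harder unless the ring had begun to lose H4. That loss should make O5 much more basic. H10 would then follow downhill. The forecaster pictured H4 closer to O9 than to N4 at the transition state. The forecaster guessed a length for each of these two bonds from that picture.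

Now to the calculation. A neural network potential named OrbMol v2 yielded structures and energies. In all that comes next, the scale is gas-phase free energy (low modes after Grimme, at 298 K and 1 atm), from the minimum on the reactant side; in that minimum the molecules form one complex. The balance of the step is a reaction energy of -0.6 kcal/mol between the path's two minima, the products staying together as one complex. At this level and between these minima, the step releases less energy than the forecaster expected. The step has a barrier that comes to 3.2 kcal/mol. The blind guess of 3.0 kcal/mol for the barrier lies 0.2 kcal/mol under the calculated value. The start is one located arrangement of the partners, in one conformer, which need not be the lowest.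

The transition state comes next, bond by bond. The bond orders are of Wiberg's kind, computed with GFN2-xTB. For H10, the reactant has N10-H10 of length 1.05 Å at the reactant end of the path, and the transition state has N10-H10 at 1.40 Å at the saddle. On the receiving side, the transition state has H10-O5 at 1.13 Å at the saddle point, and the product has H10-O5 of length 0.99 Å at the path's end. The saddle point shows a bond order of 0.32 for N10-H10 at the saddle point and a bond order of 0.54 for H10-O5. Around H4 it shows a bond order of 0.65 for N4-H4 and a bond order of 0.23 for O9-H4. For the two carbon-oxygen bonds it shows a bond order of 1.19 for C8-O9 and a bond order of 1.30 for O5-C1.

At the ring nitrogen, the reactant has N4-H4 at 1.04 Å at the path's reactant end, and the transition state has N4-H4 at 1.12 Å at the saddle. The guess of 1.28 Å for N4-H4 is 0.16 Å longer than the calculated value. N4-H4 at the saddle, 1.12 Å, is shorter than N10-H10, 1.40 Å. In the product H4 sits on O9 with O9-H4 measuring 1.00 Å at the product end of the path, and the transition state has O9-H4 at 1.42 Å in the transition state. The guess of 1.18 Å for O9-H4 is 0.24 Å shorter than the calculated value. The guess that H4 would move first does not hold: at the saddle H4 is still closer to N4, while H10 is already closer to O5. The potential mimics ωB97M-V with def2-TZVPD. To match DFT on like steps, the energy of the saddle point was lowered by three tenths of a kcal/mol.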